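`O=[N+]([O-])c1ccc(-[c:3]2[o:6][c:4](=O)[s:7][n:1]2)o1`

Bonds to track: C3-O6 and S7-C4, both in the ring on the left of `O=[N+]([O-])c1ccc(-[c:3]2[o:6][c:4](=O)[s:7][n:1]2)o1>>O=[C:4]=[O:6].O=[N+]([O-])c1ccc([C:3]#[N+:1][S-:7])o1`. The step drawn here, read from left to right, is a loss of carbon dioxide from a 1,3,4-oxathiazol-2-one to a nitrile sulfide.

The left side is one molecule, a five-membered ring carrying a nitrofuran. Going round, the ring atoms are C3, O6, C4, S7 and N1. C3 holds the furan, attached through a furan carbon next to the furan oxygen; the other carbon next to that oxygen holds the nitro group. C4 lies between O6 and S7 and bears a carbonyl oxygen outside the ring. The right side has two molecules. One is carbon dioxide, with C4 in the middle, O6 on one side and the carbonyl oxygen on the other. The other is the nitrile sulfide: the nitrofuran on C3, then N1, then S7 at the end of the chain. C3-O6 breaks and S7-C4 breaks, which opens the ring and separates those two molecules. No new connection appears between atoms that were apart on the left. On the right, C3-N1 is drawn as a triple bond and C4-O6 as a double bond. The formal charges at the end of the chain are plus on N1 and minus on S7, and S7 has no partner beyond N1.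

The geometries come from B3LYP-D3(BJ)/def2-SVP and stay the same at both levels; each reaction energy is taken between the separate, relaxed molecules of the two sides; the comparison is of electronic energies in the gas phase. The reaction energy of this step is 12.8 kcal/mol at B3LYP-D3(BJ)/def2-SVP, 22.6 kcal/mol at ωB97M-V/def2-TZVP, a shift of +9.8 kcal/mol. Among the 261 steps counted for this class, the shift has a median of +7.5 kcal/mol, eight of ten from +6.1 kcal/mol to +9.0 kcal/mol; this step is among those counted and lies over that span. As to a further step of the class, add 7.5 kcal/mol to the value at B3LYP-D3(BJ)/def2-SVP, and the result estimates that step's reaction energy at ωB97M-V/def2-TZVP, with a margin of 1.5 kcal/mol, as far as that span reaches from the median; the margin is on the shift between the two levels alone, not on how accurate either level is. This step by the rule: 12.8 kcal/mol plus 7.5 kcal/mol comes to 20.3 kcal/mol; the calculation at ωB97M-V/def2-TZVP has 22.6 kcal/mol, a gap of 2.3 kcal/mol, outside the margin.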